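The bonds to be made and broken all stand in this drawing: `CO[C:3]1=[C:4](C2OCCO2)[CH2:9][S:2](=O)(=O)[CH2:5]1>>CO[C:3]([C:4](C1OCCO1)=[CH2:9])=[CH2:5].O=[S:2]=O`. The starting material is a cyclic sulfone with a five-membered ring. That ring runs from S2 through C5, C3, C4 and C9 back to S2. S2 carries two oxygens and sits between two methylene carbons, C5 and C9. C3 and C4 are the ring carbons joined by the double bond. C3, next to C5, bears a methoxy group. C4, next to C9, bears a dioxolane ring through that ring's acetal carbon, whose two oxygens are linked to each other by a two-carbon chain. C9-S2 and C5-S2 break in the same step, and S2 leaves with its two oxygens as sulfur dioxide. No new single bond joins any two atoms here; the change among the carbons lies in the bond orders. C9-C4 rises to a double bond, C3-C5 rises to a double bond, and C4-C3 drops to a single bond. The remaining carbon chain is a diene with methylene ends at C5 and C9.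

We have computed 32 reactions of this reaction's class ourselves and counted them into a card (the numbers of one class's reactions, counted together); as drawn, each of them is a cheletropic loss of sulfur dioxide from a 3-sulfolene to a diene; they all start from a 3,4-disubstituted 3-sulfolene with a methoxy, methoxycarbonyl, phenyl or trifluoromethyl group on a double-bond carbon of the ring; in all they have 14 to 20 non-hydrogen atoms. From member to member of the card the group on the other double-bond carbon changes. Measured from the minimum at the reactant end of the path, every barrier here is an electronic energy at ωB97M-V/def2-TZVP//B3LYP-D3(BJ)/def2-SVP in the gas phase. Eight of ten barriers of the card lie between 33.2 kcal/mol and 35.6 kcal/mol; the median is 33.7 kcal/mol. How far the median of the others carries as an estimate, the members show: left out in turn and given it, they are missed by 1.3 kcal/mol on the mean; for 81% of them it lies within two kcal/mol. Made without this reaction, the estimate is 33.7 kcal/mol. For this reaction the calculation gives a barrier of 29.7 kcal/mol. That lies under the lower end of the span of the card's middle eight tenths. At 4.0 kcal/mol too high, the estimate's miss is larger than the card's mean error of 1.3 kcal/mol. Of the two breaking bonds the card counts, in each reaction, the shorter and the longer; at the saddle point, eight of ten of the card's reactions show the shorter breaking bond (C5-S2 here) at 2.09 Å to 2.30 Å; estimate 2.23 Å, calculation 2.07 Å; eight of ten of the card's reactions show the longer breaking bond (C9-S2 here) at 2.35 Å to 2.45 Å; estimate 2.41 Å, calculation 2.37 Å.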